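In `O=[C:4]=[C:8](F)F.C[C:1]#[C:6]CC#N>>C[C:1]1=[C:6](CC#N)[C:4](=O)[C:8]1(F)F`, C8 carries two fluorine atoms and is bonded to C4, which carries the oxygen atom; in the other molecule, C1 carries a methyl group, and C6 carries a methylene group that ends in the cyano group.

The step drawn here, read from left to right, is a [2+2] cycloaddition of a ketene with an alkyne to a cyclobutenone.

Partner A is `O=[C:4]=[C:8](F)F`, which bears C4 and C8, and partner B is `C[C:1]#[C:6]CC#N`, which bears C1 and C6. Two bonds form, C8-C1 and C4-C6. The first joins the carbon bearing the fluorines to the carbon bearing the methyl group, and the second joins the carbon bearing the oxygen to the carbon bearing the methylene group. C8-C4 drops to a single bond, and C6-C1, a triple bond as drawn, stands as a double bond in the product. The drawn product holds a four-membered ring.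

How long are the two new bonds at the transition state, and do they grow in step? Which partner gives electrons? What does it cost to bend each partner into shape?

The saddle point, with a single imaginary frequency of 306i cm-1, has lengths of 2.81 Å for C8-C1 and 1.97 Å for C4-C6 at the transition state. The product has C8-C1 measuring 1.52 Å at the product end of the path and C4-C6 measuring 1.49 Å.

For the question of progress, the charges are IAO charges and the bond orders are of Wiberg's kind, in the IAO basis, at B3LYP-D3(BJ)/def2-SVP. Which new bond has come further? C8-C1 stands at 7% of its change in bond order at the transition state, while C4-C6 stands at 33% of its change in bond order. Along the path C8-C1 lags behind C4-C6. What does the motion across the saddle point involve? C4-C6 makes up 95% of the stretching of the two forming bonds in the imaginary mode. Where does this point lie between the two ends? The transition state is early, and the path runs in two stages through a single transition state, with no minimum between them.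

Orbital energies open the question of the electrons: the gap from the HOMO of partner A to the LUMO of partner B at B3LYP-D3(BJ)/def2-SVP, 6.9 eV, is larger than the gap from the HOMO of partner B to the LUMO of partner A at B3LYP-D3(BJ)/def2-SVP, 4.7 eV. As for the charge, partner B has given up 0.23 e of charge at the transition state.

Energies enter with the cost of bending, and unless the sentence names something else, read every energy as electronic energy at PBE0-D3(BJ)/def2-TZVP on geometries from B3LYP-D3(BJ)/def2-SVP in the gas phase and every barrier as measured from the complex of the two partners. The electronic distortion energy of partner A at B3LYP-D3(BJ)/def2-SVP in the gas phase, 13.9 kcal/mol, is larger than that of partner B, 3.5 kcal/mol. Set against that cost is an electronic interaction energy of -16.4 kcal/mol between the two distorted partners at the transition state at B3LYP-D3(BJ)/def2-SVP in the gas phase.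

How high, then, is the step? The calculation gives a barrier that comes to 4.0 kcal/mol above the complex of the two partners, in electronic energy at PBE0-D3(BJ)/def2-TZVP//B3LYP-D3(BJ)/def2-SVP in the gas phase. Where does it end? The path closes with a reaction energy that comes to -78.0 kcal/mol between the minima at the two ends of the path, in electronic energy at PBE0-D3(BJ)/def2-TZVP//B3LYP-D3(BJ)/def2-SVP in the gas phase.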